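`CC(C)/[CH:9]=[S+:3]/[O-:1].C/[CH:2]=[CH:8]\c1ccco1`

Start with the bonds you have to make: C9-C2 and O1-C8 are the two new ones. Here is the reaction as drawn, so that you can find those atoms for yourself: `CC(C)/[CH:9]=[S+:3]/[O-:1].C/[CH:2]=[CH:8]\c1ccco1>>CC(C)[C@@H:9]1[S:3][O:1][C@H:8](c2ccco2)[C@@H:2]1C`. As drawn, from left to right, this step is a 1,3-dipolar cycloaddition of a sulfine (a thiocarbonyl oxide) to an alkene.

Take the left side. In `CC(C)/[CH:9]=[S+:3]/[O-:1]` the carbon C9 carries an isopropyl group and one hydrogen, it is double-bonded to S3, and S3 holds O1. You can see formal charges there, plus on S3 and minus on O1. So the chain C9, S3, O1 offers you two ends, carbon at one and oxygen at the other. Now the partner, `C/[CH:2]=[CH:8]\c1ccco1`. Its double bond joins C2 and C8; C2 carries the methyl group and C8 carries the furan ring. Match the ends and you get C9 to C2 and O1 to C8. On the right, `CC(C)[C@@H:9]1[S:3][O:1][C@H:8](c2ccco2)[C@@H:2]1C` carries no formal charges and holds a new ring of five atoms, with sulfur and oxygen as neighbours and three carbons beside them. C9-S3 drops to a single bond, and so does C2-C8. That much you can read off the drawing; for the rest you need a calculation.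

One convention, then we walk the path: energies are given in electronic energy at B3LYP-D3(BJ)/def2-SVP in the gas phase, unless something else is named, and a barrier is counted from the complex of the two partners. Also, by bond order is meant the Wiberg bond order in the IAO basis, by charge the IAO charge.

Keep your eye on C9-C2 and O1-C8, the two distances to watch here. 1% into the stretch of the path in which the bonds change, the electronic energy at B3LYP-D3(BJ)/def2-SVP in the gas phase stands at 10.9 kcal/mol above the complex of the two partners; C9-C2 is 2.69 Å long (bond order 0.06), O1-C8 is 2.78 Å long (0.04).

Where, for C9-C2 and O1-C8, does the transition state lie? The transition state lies at 41% of the stretch of the path in which the bonds change. Judged by how far the bond changes have come, the transition state is early.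

How high is that saddle point on the way to C9-C2 and O1-C8? The calculation has a 19.2 kcal/mol barrier in electronic energy above the complex of the two partners at B3LYP-D3(BJ)/def2-SVP in the gas phase. Beside it stands a 28.1 kcal/mol barrier in electronic energy above the complex of the two partners at ωB97M-V/def2-TZVP//B3LYP-D3(BJ)/def2-SVP in the gas phase.

And do C9-C2 and O1-C8 change together, or one after the other? Along the path C9-C2 changes before O1-C8. C9-C2 reaches half of its change at 44% of the stretch of the path in which the bonds change, and O1-C8 reaches half of its change at 67% of that stretch.

Look again at C9, C2, O1 and C8. 74% into the stretch of the path in which the bonds change, the electronic energy at B3LYP-D3(BJ)/def2-SVP in the gas phase stands at 3.3 kcal/mol above the complex of the two partners; C9-C2 is 1.67 Å long (bond order 0.90), O1-C8 is 2.03 Å long (0.54).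

The point at 74% of that stretch is not the path's end: its energy stands 28.4 kcal/mol above the minimum at the product end of the path. The calculation gives a reaction energy in electronic energy between the minima at the two ends of the path at B3LYP-D3(BJ)/def2-SVP in the gas phase that comes to -25.1 kcal/mol.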